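How high is the barrier of the step `CC[n:8]1[n:9][c:2](-c2ccccc2F)[o:4][c:7]1=O>>CC[N-:8][N+:9]#[C:2]c1ccccc1F.O=[C:7]=[O:4]`, and what does its transition state look like?

That is a good one to take slowly, and a blind forecast gives us a way in. Start with what the forecaster could see, and what not. The forecaster saw the drawn structures, the bonds that change, the level and the medium. It saw no number of the calculation.

Let us read the drawing as it did. The ring on the left has five atoms, in the order N8, N9, C2, O4 and C7. C7 carries the carbonyl oxygen, N8 carries the ethyl group, and C2 carries the fluorophenyl group. Two ring bonds break, C2-O4 and N8-C7. On the right, C7 and O4 have left in carbon dioxide. The chain that stays has a triple bond between N9 and C2, a positive charge on N9 and a negative charge on N8.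

The step drawn here, read from left to right, is a loss of carbon dioxide from a 1,3,4-oxadiazol-2(3H)-one to a nitrile imine.

Now follow the forecast. The forecaster expected the step to need vigorous heating. The forecaster reasoned that the step would be uphill in electronic energy because a heterocycle would give way to a reactive dipole. It expected the fluorophenyl group on C2 to lower the barrier slightly. It expected the ethyl group on N8 to do little. The forecaster concluded with a single figure for the barrier.

The forecaster then pictured the two breaking bonds stretching unequally. It reasoned that C2 would be heading toward linear geometry and that cleaving C2-O4 would let C2 build its triple bond to N9 early. It thought of N8-C7 as a stronger bond with amide character, and it expected that bond to lag. It expected C2-O4 to be the longer of the two at the saddle point. The forecaster reasoned that the energy would climb from reactant to products, so that the transition state should resemble the products. The forecaster judged the transition state to be late.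

With the forecast in hand, we can turn to the energies. The setting, unless another is named: electronic energy, ωB97M-V/def2-TZVP//B3LYP-D3(BJ)/def2-SVP, the gas phase, with a barrier measured from the minimum at the reactant end of the path. The step as a whole carries a 47.2 kcal/mol reaction energy at ωB97M-V/def2-TZVP//B3LYP-D3(BJ)/def2-SVP in the gas phase, in electronic energy, between the minima at the two ends of the path. How high is the saddle point on the way there? On the geometries optimised at B3LYP-D3(BJ)/def2-SVP, the saddle point's and those of the minima on both sides, the barrier in electronic energy above the minimum at the reactant end of the path in the gas phase comes to 53.1 kcal/mol at B3LYP-D3(BJ)/def2-SVP, 50.2 kcal/mol at B3LYP-D3(BJ)/def2-TZVP, 57.4 kcal/mol at M06-2X/6-311+G(d,p), 58.0 kcal/mol at M06-2X/def2-TZVP and 59.4 kcal/mol at ωB97M-V/def2-TZVP. The blind forecast of 37.0 kcal/mol for the barrier in electronic energy above the minimum at the reactant end of the path at ωB97M-V/def2-TZVP//B3LYP-D3(BJ)/def2-SVP in the gas phase came out 22.4 kcal/mol too low.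

Next we look at the two ring bonds, one at a time. The path starts from C2-O4 at 1.37 Å at the reactant end of the path and N8-C7 at 1.37 Å. The optimised saddle point has C2-O4 at 2.48 Å at the transition state. The forecast of 2.05 Å for C2-O4 came out 0.43 Å too short. The other breaking bond appears as N8-C7 at 1.65 Å. The forecast of 1.85 Å for N8-C7 came out 0.20 Å too long.

That leaves the look of the transition state. The bond orders are of Wiberg's kind, in the IAO basis and the charges are IAO charges, at B3LYP-D3(BJ)/def2-SVP. The saddle point carries a bond order of 0.11 for C2-O4 at the transition state and a bond order of 0.63 for N8-C7. Alongside them stand a bond order of 2.21 for C2-N9, a bond order of 1.57 for C7-O4 and a bond order of 1.27 for N9-N8. On the ring oxygen, the path runs from -0.31 e on O4 at the reactant end of the path to -0.53 e on O4 at the transition state. On the ethyl-bearing nitrogen, it runs from -0.06 e on N8 at the reactant end of the path to -0.13 e on N8 at the transition state. Along the path the bonds change in one stage, and along the path C2-O4 changes before N8-C7. C2-O4 stands at 89% of its change in bond order at the transition state, and N8-C7 stands at 46% of its change in bond order. Averaged over the pair, the position on the path comes out like this: the two breaking bonds have made 68% of their change in bond order on average. The blind forecast that the transition state would be late holds: the transition state is late.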